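Which bonds change, and between which atoms, in the step `N#Cc1cccc(/[CH:7]=[CH:1]\[O:5][CH2:9][C:8]#[CH:4])c1>>N#Cc1cccc([C@@H:7]([CH:4]=[C:8]=[CH2:9])[CH:1]=[O:5])c1`, and how high is its barrier?

Six atoms, C7, C1, O5, C9, C8 and C4, make up the ring of the reacting atoms at the saddle point, and every bond that changes lies in this ring. The step drawn here, read from left to right, is a propargyl Claisen-type [3,3]-sigmatropic rearrangement to an allene.

The reactant is an ether, and O5 is its oxygen, bonded to C1 on one side and to C9 on the other. C1 bears one hydrogen and is doubly bonded to C7. C7 bears one hydrogen and a benzene ring, and the double bond is drawn with that ring and O5 on the same side. The benzene ring carries a cyano group meta to C7, outside the six reacting atoms. C9 is a methylene group, bonded to O5 and to C8. C8 is triply bonded to C4, and C4, the end of the alkyne, bears one hydrogen. C7 and C4 have no bond between them in the reactant.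

One bond forms: C7-C4 is the new bond. One bond breaks: O5-C9 is lost. C1-O5 rises to a double bond, and C9-C8 rises to a double bond. C7-C1 drops to a single bond, and C8-C4 drops to a double bond. No bond to hydrogen changes.

New in the product are an aldehyde group, with O5 bonded to C1 alone, and an allene chain of C4, C8 and C9, which ends in a methylene group at C9. C7 now bears four different groups: a hydrogen, the benzene ring, the aldehyde carbon C1 and the allene carbon C4.

Counted from the reactant at its lowest located minimum; in this class one molecule passes through the saddle point; all at B3LYP-D3(BJ)/def2-SVP in the gas phase, the geometries and harmonic frequencies too. Added here is the change in zero-point energy, the energy that a molecule's vibrations keep even at absolute zero. The barrier goes from 28.0 kcal/mol in electronic energy to 26.0 kcal/mol with zero-point energy: by -2.0 kcal/mol. Over 177 counted reactions of the class: a median of -1.8 kcal/mol, -2.0 kcal/mol to -1.1 kcal/mol for four in five. Taking 1.8 kcal/mol off the electronic barrier of each of these reactions gave the one with zero-point energy to within 0.7 kcal/mol in at least four cases in five: the margin to keep. Here: 28.0 kcal/mol less 1.8 kcal/mol leaves 26.2 kcal/mol, against 26.0 kcal/mol computed: 0.2 kcal/mol apart, inside the margin.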